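I look at the reacting atoms as drawn in `Cc1[nH]nc(C(F)(F)F)c1S(=O)(=O)N1CCC(Oc2c[n:9]ccn2)CC1.Fc1ccc([CH2:7][Br:4])cc1>>Cc1[nH]nc(C(F)(F)F)c1S(=O)(=O)N1CCC(Oc2c[n+:9]([CH2:7]c3ccc(F)cc3)ccn2)CC1.[Br-:4]`. N9 is a ring nitrogen in a six-membered ring that holds two nitrogens. One ring carbon bearing hydrogen stands between N9 and the carbon that carries the ether oxygen. The ether oxygen links that ring to a piperidine, whose nitrogen carries the sulfonyl pyrazole. C7 is a methylene carbon. It carries Br4 and a benzene ring with fluorine para to C7. Two bonds must change. N9-C7 forms. C7-Br4 breaks.

The step drawn here, read from left to right, is a displacement of halide from an alkyl halide by the ring nitrogen of a pyridine-type heteroarene.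

By bond order is meant the Wiberg bond order from GFN2-xTB, by charge the GFN2-xTB charge, on the potential's geometries.

What should one expect from the structures alone? The forecaster reasoned that two neutral partners should become a cation and an anion with no solvent to stabilise them. The forecaster pictured a late transition state with much of the charge transferred. The forecaster judged N9 a poor nucleophile in an electron-poor ring. The forecaster thought the benzylic carbon and the good bromide leaving group should lower the cost somewhat, while the weak nucleophile should raise it again. It expected C7-Br4 to be stretched strongly at the transition state. It expected N9-C7 to be partly formed there and clearly longer than the final bond.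

Now I go to the saddle point. The optimised structure has N9-C7 at 1.90 Å and C7-Br4 at 2.61 Å at the transition state. The forecast of 2.02 Å for N9-C7 proved 0.12 Å too long, which counts as a hit. On the breaking bond, the forecast of 2.60 Å for C7-Br4 proved 0.01 Å too short, which counts as a hit.

Next I want a scale for those lengths. The reactant shows C7-Br4 measuring 1.96 Å at the reactant end of the path. In the product I find N9-C7 measuring 1.50 Å at the product end of the path.

How far has each bond changed at the saddle point? The structure has an N9-C7 bond order of 0.42 at the transition state and a C7-Br4 bond order of 0.38.

Which partner gives electrons? The substrate has given up charge at the transition state, and the fluorobenzyl bromide has taken up charge at the transition state.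

One question remains: how high is the barrier?

The neural network potential OrbMol v2 was trained to reproduce ωB97M-V/def2-TZVPD; only one starting conformer was followed.

Unless something else is named, barriers are counted from the complex of the two partners and given in electronic energy, in the gas phase, from OrbMol v2.

The calculation gives a barrier of 32.7 kcal/mol. The blind forecast of 25.0 kcal/mol for the barrier proved 7.7 kcal/mol too low.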